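`[CH3:7][OH:3].COC(=O)c1ccc(/[CH:8]=[N:9]/C)cc1>>[CH2:7]=[O:3].COC(=O)c1ccc([CH2:8][NH:9]C)cc1`

`[CH3:7][OH:3].C/[N:9]=[CH:8]/C1OCCO1>>[CH2:7]=[O:3].C[NH:9][CH2:8]C1OCCO1`

The pair shown is made of two reactions of a single class: each time, from left to right as drawn, an uncatalysed transfer of two hydrogens from an alcohol to an imine.

Same in both: the left-hand side holds methanol and an imine, the right-hand side formaldehyde and a secondary amine. On the left, C7 carries H7, O3 carries H3, and C8 is doubly bonded to N9, which bears a methyl group. On the right, the former H7 sits on C8 and the former H3 on N9. Bonds the right-hand side has and the left-hand side lacks: H7-C8 and H3-N9. Gone: H7-C7 and O3-H3. C7-O3 rises to a double bond and C8-N9 drops to a single bond.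

The one changed group is the substituent on C8. In the 4-(methoxycarbonyl)phenyl member it is a benzene ring joined to C8 through one ring carbon, with the ester group on the ring carbon para to that one, further off from the atoms whose bonds change. In the 1,3-dioxolan-2-yl member it is a saturated ring joined to C8 through the carbon between the two ring oxygens. That ring has five members: three carbons and two oxygens. On both sides of each reaction the group stands directly on C8, an atom whose bonds change, and next to N9. C7 and O3 lie in the other molecule, with no link to the group on either side.

Both reaction energies are defined alike: the difference between the separate, relaxed molecules of the two sides, with the left-hand side subtracted; the same structures, those optimised in the gas phase, are used in both media; lower means further towards the negative; at 1.0 kcal/mol or less apart, two reaction energies are too close to call; neither the kind of energy nor the level changes: each number is an electronic reaction energy at B3LYP-D3(BJ)/def2-SVP.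

The reaction energies in the gas phase are 2.6 kcal/mol (the 4-(methoxycarbonyl)phenyl member) and -5.0 kcal/mol (the 1,3-dioxolan-2-yl member), so that the 1,3-dioxolan-2-yl member lies 7.6 kcal/mol lower.

In a conductor-like polarizable continuum model of acetonitrile, 3.1 kcal/mol is computed as the reaction energy of the 4-(methoxycarbonyl)phenyl member, -3.4 kcal/mol as that of the 1,3-dioxolan-2-yl member; the 1,3-dioxolan-2-yl member's reaction energy is the lower of the two, by 6.5 kcal/mol.

Run the 1,3-dioxolan-2-yl member's reaction forwards and the 4-(methoxycarbonyl)phenyl member's backwards, on paper: the energy of that exchange is the 1,3-dioxolan-2-yl member's reaction energy less the 4-(methoxycarbonyl)phenyl member's.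

The step from the gas phase to the conductor-like model of acetonitrile changes the reaction energy of the 4-(methoxycarbonyl)phenyl member by +0.5 kcal/mol and that of the 1,3-dioxolan-2-yl member by +1.6 kcal/mol; with its sign, the difference is -7.6 kcal/mol before and -6.5 kcal/mol after the change, 1.1 kcal/mol apart.

In this class, where 136 pairs of 126 reactions are counted, by size, reaction energies shift by 0.6 kcal/mol in the median and differences change by 0.5 kcal/mol; eight in ten differences change by no more than 1.0 kcal/mol; a lower member is named in the gas phase in 93 pairs; in the conductor-like model of acetonitrile that member stays lower in 91, gives way in none, and the call is too close in 2; this pair was itself counted for the class.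

If a pair is a new one of this class, the difference in the conductor-like model of acetonitrile can be put equal to the one in the gas phase, a rule that is off by 1.0 kcal/mol or less eight times out of ten; the lower member stays the lower in 91 of 93 pairs that can be ranked; a difference changes by 0.5 kcal/mol in the median, a reaction energy on its own shifts by 0.6 kcal/mol: more, though not twice as much; whether the continuum model is right in itself, these counts do not say.

This pair's own difference changes by 1.1 kcal/mol between the two settings, outside the rule's 1.0 kcal/mol; the ranking is the same both times: the 1,3-dioxolan-2-yl member lies lower in the gas phase and in the conductor-like model of acetonitrile.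

How often such an estimate holds was counted on some computed cases of the class; for further cases it may hold less often.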